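The bonds that have to be made and broken carry their atom labels in this reaction: `c1ccc(-[c:3]2[n:5][n:6][n:7](-c3ccco3)[n:4]2)cc1>>c1ccc([C:3]#[N+:4][N-:7]c2ccco2)cc1.[N:5]#[N:6]`. As drawn, from left to right, this step is a loss of dinitrogen from a 2-substituted tetrazole to a nitrile imine.

Two bonds break, C3-N5 and N7-N6, and no bond forms between atoms that were apart at the start. The reactant, `c1ccc(-[c:3]2[n:5][n:6][n:7](-c3ccco3)[n:4]2)cc1`, has a five-membered ring of one carbon and four nitrogens. C3 is the ring carbon, bonded to N4 and N5. N5 is bonded to N6, N6 to N7, and N7 to N4, which closes the ring. C3 carries a phenyl group, attached through one carbon-carbon bond. N7 carries a furan ring, attached through the furan carbon next to the oxygen. The other three nitrogens, N4, N5 and N6, carry no substituent.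

Cutting C3-N5 and N7-N6 opens the ring at two places and frees the N5-N6 unit as `N#N`, drawn with a triple bond between those two atoms. The other product, `[C:3](#[N+:4][N-:7]c1ccco1)c1ccccc1`, is an open chain of three atoms, running C3, N4, N7. It has the phenyl group on C3 at one end and the furan ring on N7 at the other. C3-N4 is drawn there as a triple bond, N4 bears a formal positive charge, and N7 bears a formal negative charge.

The geometries are those optimised in the gas phase, and a solvent model enters by single-point energies on them; barriers are heights above the reactant at its lowest located minimum; the barriers told here are electronic energies, all at B3LYP-D3(BJ)/def2-SVP. The barrier of this step is 35.1 kcal/mol in a conductor-like polarizable continuum model of acetonitrile, 36.0 kcal/mol in the SMD (solvation model based on density) continuum model of acetonitrile, and the shift is +0.9 kcal/mol. Among the steps counted for the class, 274 in all, the shifts centre on a median of +1.1 kcal/mol, with eight of ten inside +0.7 kcal/mol to +1.3 kcal/mol; this step belongs to those counted and lies within that span. For a further step that belongs to this class, the barrier in the SMD model of acetonitrile is estimated as the one in the conductor-like model of acetonitrile plus 1.1 kcal/mol, in most cases within 0.4 kcal/mol, the farthest that the span runs from its median; no error of a continuum model is in that margin, only the spread of the shift. This step's barrier by the rule is 35.1 kcal/mol plus 1.1 kcal/mol, which is 36.2 kcal/mol, beside 36.0 kcal/mol computed in the SMD model of acetonitrile, and that leaves 0.2 kcal/mol, inside the margin; without the 1.1 kcal/mol of the rule the gap is 0.9 kcal/mol.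

How often such an estimate holds was counted on some computed cases of the class; for further cases it may hold less often.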